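In `C[C:9][O:1]C.C[SiH:5](C)C>>C[C@@H:9]([O:1]C)[Si:5](C)(C)C`, the bonds to be made are C9-Si5 and C9-H5, and the bond to be broken is Si5-H5. The step drawn here, read from left to right, is an insertion of a singlet carbene into the Si-H bond of a hydrosilane. On the left stand two molecules. The carbene `C[C:9][O:1]C` is methoxy(methyl)carbene, with C9 as its carbene carbon and the methoxy oxygen O1 attached straight to C9. The hydrosilane `C[SiH:5](C)C` is trimethylsilane, whose silicon Si5 holds three methyl groups and the hydrogen H5. On the right stands one molecule, `C[O:1][C@H:9](C)[Si:5](C)(C)C`, an ether in which a trimethylsilyl group sits on the carbon next to O1. Both new bonds end at the same carbon, C9, which carries two groups in the carbene and four in the product: the methyl group, O1, Si5 and the former H5. Those four are all different, so C9 is a stereocentre, and the product is drawn as a single enantiomer. Both reaction energies are taken between the separate, relaxed molecules of the two sides, the reactant side's energy being taken off the product side's; the class is one in which two molecules become one; a single level serves throughout, B3LYP-D3(BJ)/def2-SVP in the gas phase, for geometries and harmonic frequencies too; free energies are for ideal gases at 298.15 K, each species at 1 atm. For this step the calculation gives a reaction energy of -75.2 kcal/mol in electronic energy and of -58.2 kcal/mol in free energy: its correction is +17.0 kcal/mol. +12.4 kcal/mol is the entropy term by itself: two freely moving molecules have become one, which trades translation and rotation for vibration; the remaining +4.6 kcal/mol of the correction comes from zero-point energy and thermal enthalpy. Over 22,021 computed steps of every class in which two molecules become one (up to 28 non-hydrogen atoms), the middle one of the corrections is +18.1 kcal/mol; four in five stay between +16.1 kcal/mol and +19.7 kcal/mol; for a step whose class is not counted, that gives: electronic reaction energy plus 18.1 kcal/mol, margin 2.0 kcal/mol. The margin is too narrow for some kinds of joining, though, whose correction is only about 15 kcal/mol. Among 39 counted steps of this class the median correction is +16.8 kcal/mol; +15.1 kcal/mol to +18.3 kcal/mol holds four in five; this step lies inside that range. On a further step of the class the estimate of the reaction energy in free energy is its electronic reaction energy plus 16.8 kcal/mol, give or take 1.7 kcal/mol, as far as that range reaches from the median; what the margin covers is the correction's spread, not the error of a reaction energy. For this step the coarser estimate is -57.1 kcal/mol, the computed value -58.2 kcal/mol: 1.1 kcal/mol away, inside the coarser rule's margin of 2.0 kcal/mol. The class's rule, worked likewise: -75.2 kcal/mol plus 16.8 kcal/mol gives -58.4 kcal/mol, 0.2 kcal/mol from the computed -58.2 kcal/mol, inside the class's margin of 1.7 kcal/mol; on this step the class's rule is the closer of the two.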